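I begin with the drawing: `CCO[C:1]1=[C:3](C(=O)OC)[C@@H:8]2O[C@H:5]1[CH:4]=[CH:2]2>>CCO[c:1]1[c:3](C(=O)OC)[cH:8]o[cH:5]1.[CH:2]#[CH:4]`. The forecaster thought of a clean split: the bicycle would come apart across two bonds in one move. The step drawn here, read from left to right, is a retro-Diels-Alder loss of an alkyne from a 7-oxanorbornadiene to a furan.

I read the atoms before anything else. C8 and C5 are the bridgeheads, and the ring oxygen links them. C2 and C4 make the two-carbon bridge between them. C8-C2 and C5-C4 break. C2 and C4 leave as the alkyne. C1, C3, C8, C5 and the oxygen stay as the five-membered furan ring. C1 bears the ethoxy group and is bonded to C5. C3 bears the ester group and is bonded to C8. That is the whole drawing, and I hold on to it.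

Now the height of the barrier. The forecaster reasoned that relief of the bicyclic skeleton and the new furan would drive the step. It argued that the small, high-energy alkyne would work against them. The forecaster thought the ether bridge should weaken the skeleton. It judged that the loss of this alkyne would still keep a barrier in place, and that the furan should hold it below that of an all-carbon relative.

Next, the two bonds. The forecaster reasoned that the ethoxy group on C1 would act as a donor next to C5. It reasoned that the ester group on C3 would act as an acceptor next to C8. That push-pull pair should make the cleavage somewhat asynchronous. C5 should shed its bond to C4 more readily, so C5-C4 should be the longer of the two, with C8-C2 expected to trail slightly. The forecaster argued that the gap should stay slight in a concerted step. The forecaster pictured the transition state at the midpoint of the path. It expected both bonds to be stretched there.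

I leave the forecast now and go to the calculation. Energies come up, so I fix the ground. The level is ωB97M-V/def2-TZVP//B3LYP-D3(BJ)/def2-SVP in the gas phase and the energies are given in electronic energy with zero-point energy, unless something else is named; a barrier is counted from the reactant at its lowest located minimum.

I compare the two sides of the equation. The calculation finds a 19.3 kcal/mol reaction energy in electronic energy with zero-point energy between the separate, relaxed molecules of the two sides at ωB97M-V/def2-TZVP//B3LYP-D3(BJ)/def2-SVP in the gas phase.

Then the climb itself. With the saddle point and the minima on both sides kept as optimised at B3LYP-D3(BJ)/def2-SVP, the barrier in electronic energy with zero-point energy above the reactant at its lowest located minimum in the gas phase comes to 38.8 kcal/mol at B3LYP-D3(BJ)/def2-SVP, 40.8 kcal/mol at B3LYP-D3(BJ)/6-31G(d), 45.0 kcal/mol at PBE0-D3(BJ)/def2-SVP, 44.8 kcal/mol at ωB97X-D/6-311+G(d,p) and 43.7 kcal/mol at ωB97M-V/def2-TZVP. The blind forecast of 33.0 kcal/mol for the barrier in electronic energy with zero-point energy above the reactant at its lowest located minimum at ωB97M-V/def2-TZVP//B3LYP-D3(BJ)/def2-SVP in the gas phase was 10.7 kcal/mol too low.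

I turn to the saddle point. It has a single imaginary frequency of 534i cm-1. The next bond to settle is C8-C2. The optimised structures take me from C8-C2 at 1.55 Å at the reactant end of the path to C8-C2 at 2.13 Å at the transition state. The forecast of 2.14 Å for C8-C2 was 0.01 Å too long, which counts as a hit.

Its partner is C5-C4. Along the path I meet C5-C4 at 1.55 Å at the reactant end of the path and then C5-C4 at 2.27 Å at the transition state. The forecast of 2.24 Å for C5-C4 was 0.03 Å too short, which counts as a hit.

What does the motion of the saddle point look like? Of the stretching of the two breaking bonds in the imaginary mode, C8-C2 makes up 59%.

Lengths are done, and I commit to them. Bond orders are my next tool. By bond order is meant the Wiberg bond order in the IAO basis, by charge the IAO charge, at B3LYP-D3(BJ)/def2-SVP.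

For the breaking pair I read C8-C2 with a bond order of 0.39 at the transition state and C5-C4 with a bond order of 0.33. Inside the ring that stays I read C8-C3 with a bond order of 1.25, C1-C5 with a bond order of 1.28 and C3-C1 with a bond order of 1.34. The departing pair of carbons has C4-C2 with a bond order of 2.52.

How far have the breaking bonds come? C8-C2 has made 60% of its change in bond order, and C5-C4 has made 66% of its change in bond order. The two breaking bonds have made 63% of their change in bond order on average. Between the two I get a synchronicity of 0.95 at the transition state.

Now the position on the path. The blind forecast that the transition state would be central does not hold: this is a late transition state.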